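The forecaster saw the two drawn structures, the list of bonds that change, the level and the medium; it saw no number of the calculation. The reactant `N=[C:4]=[CH:3][CH2:9]O` carries a cumulated chain of nitrogen, C4 and C3, and next to C3 stands C9, which bears a hydroxyl group and the hydrogen H9. In the product `[H]/N=[CH:4]/[CH:3]=[CH:9]/O` that hydrogen stands on C4. Read off the drawings, C9-H9 breaks and C4-H9 forms. C9-C3 rises to a double bond, and C3-C4 drops to a single bond. No second molecule takes part. The reacting atoms H9, C9, C3 and C4 form a ring of four atoms at the transition state.

From these structures the forecaster reasoned that a hydrogen crossing over C3 in such a four-membered arrangement lacks orbital permission for a one-step thermal shift. It reasoned that H9 has to bridge two carbons that are not bonded to each other, so the barrier should lie well over that of an ordinary pericyclic step. The forecaster thought that the hydroxyl group on C9 would weaken the bond to H9, and that the nitrogen on C4 would make C4 a natural destination for the hydrogen. These substituents were expected to temper the barrier somewhat. The forecaster judged that both partial bonds to H9 would be stretched beyond a normal carbon-hydrogen bond and would be alike in length. It expected the breaking bond to be the shorter of the two and the forming bond the longer. A hydrogen shared in this way between its two carbons should give a central transition state.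

The geometry comes before the energies. At the ends of the path the optimised structures have C9-H9 at 1.11 Å at the reactant end of the path and C4-H9 at 1.11 Å at the product end of the path. At the saddle point the new bond is found as C4-H9 at 1.43 Å at the transition state. For this distance, the forecast of 1.45 Å for C4-H9 is 0.02 Å longer than the calculated value and counts as a hit. The bond that H9 leaves appears as C9-H9 at 1.53 Å. The forecast of 1.38 Å for C9-H9 is 0.15 Å shorter than the calculated value and counts as a hit. The guess that the breaking bond would be the shorter of the two, however, does not hold: it is the longer. The motion across the saddle point has a single imaginary frequency of 1469i cm-1.

The question of how far each bond has come needs a convention: by bond order is meant the Wiberg bond order in the IAO basis, by charge the IAO charge, at B3LYP-D3(BJ)/def2-SVP. In the calculation, C4-H9 has made 49% of its change in bond order at the transition state, and C9-H9 has made 57% of its change in bond order. The two carbon-carbon bonds of the chain appear as C9-C3 with a bond order of 1.22 and C3-C4 with a bond order of 1.50. On average the two forming and breaking bonds stand at 53% of their change in bond order. As to the place of the saddle point on the path, the blind forecast that the transition state would be central holds: this is a central transition state.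

There remains the height of the climb. Throughout, energies are given in electronic energy at ωB97M-V/def2-TZVP//B3LYP-D3(BJ)/def2-SVP in the gas phase, unless something else is named, and a barrier is counted from the minimum at the reactant end of the path. Between reactant and product the computed path has a -12.4 kcal/mol reaction energy in electronic energy between the minima at the two ends of the path at ωB97M-V/def2-TZVP//B3LYP-D3(BJ)/def2-SVP in the gas phase. The shift of H9 from C9 to C4 meets a barrier of 59.5 kcal/mol in electronic energy above the minimum at the reactant end of the path at ωB97M-V/def2-TZVP//B3LYP-D3(BJ)/def2-SVP in the gas phase. On this energy, the blind forecast of 62.0 kcal/mol for the barrier in electronic energy above the minimum at the reactant end of the path at ωB97M-V/def2-TZVP//B3LYP-D3(BJ)/def2-SVP in the gas phase lies 2.5 kcal/mol over the calculated value.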